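As drawn, `O=[C:9](O)[CH:6](O)O.O=[C:1]=[CH2:7]>>O=[C:1]([CH2:7][C:9](=O)O)[CH:6](O)O` puts a carboxyl carbon next to a carbon bearing two hydroxyl groups in the left molecule, and a ketene on the right. Sorted by what happens to the bonds, this step stands with steps that start from two molecules, from a public data set, recomputed at one level, in which likewise two carbon-carbon bonds form, a carbon-carbon bond breaks and a carbon-carbon double bond becomes a single bond. For the class it counts which bonds change and which of them share an atom, nothing else in the molecules; no member has more than 10 non-hydrogen atoms.

Left molecule: C9 is the carboxyl carbon, carrying a doubly bonded oxygen and a hydroxyl group, and C6 is its one carbon neighbour. C6 bears two hydroxyl groups and one hydrogen. The single bond C6-C9 is the link between them. Right molecule: ketene, a chain of two carbons and an oxygen. C1 holds the doubly bonded oxygen and a double bond to C7, and C7 is a methylene end with two hydrogens.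

Now the changes. C6-C9 breaks. C6-C1 forms, joining the carbon with the two hydroxyl groups to the carbonyl carbon of the ketene. C7-C9 forms, joining the methylene end to the carboxyl carbon. C7-C1 drops to a single bond. At the saddle point C1, C7, C9 and C6 make a ring of four atoms. New in the product are the two carbon-carbon single bonds: C1 is now a ketone carbon bearing C6 and C7, and the methylene C7 links C1 to the carboxyl carbon C9.

Measured from the separated molecules, the two barriers share one level, B3LYP-D3(BJ)/def2-SVP, which also gave geometries and harmonic frequencies; each gas counts as ideal, 1 atm, 298.15 K; in this class two molecules meet at the saddle point. Zero-point energy, thermal enthalpy and entropy all change on the way up; the first two changes, and minus the temperature times the third, make the electronic barrier a free energy of activation. This step has an electronic barrier of 68.3 kcal/mol; in free energy it stands at 80.5 kcal/mol: a correction of +12.2 kcal/mol. +12.7 kcal/mol is the entropy term by itself: where two molecules moved and turned freely, one unit does so at the saddle point, and the rest has become vibration. 186 steps of the class are counted: their median correction is +13.8 kcal/mol, and four of five run from +12.2 kcal/mol to +15.2 kcal/mol; this step's correction lies at the lower end of that range. To estimate a further step of this class, add 13.8 kcal/mol to its electronic barrier and expect to be within 1.6 kcal/mol, as for at least four in five counted steps. Here: 68.3 kcal/mol plus 13.8 kcal/mol makes 82.1 kcal/mol, against 80.5 kcal/mol computed: 1.6 kcal/mol apart, inside the margin.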